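The azide `Fc1ccc([N:5]=[N+:2]=[N-:4])cc1` carries a fluorophenyl ring on N5, has N2 in the middle of its chain and bears no group on the terminal N4. The alkyne `CCO[C:9]#[CH:7]` carries an ethoxy group on C9 and a hydrogen on C7. Each end of the alkyne can meet either end of the azide.

Which bonds does each path make? One path, named substituted carbon at terminal nitrogen, is `Fc1ccc([N:5]=[N+:2]=[N-:4])cc1.CCO[C:9]#[CH:7]>>CCO[c:9]1[n:4][n:2][n:5](-c2ccc(F)cc2)[cH:7]1`. It forms N5-C7 and N4-C9, and in the product `CCO[c:9]1[cH:7][n:5](-c2ccc(F)cc2)[n:2][n:4]1` the ethoxy-bearing carbon is bonded to N4. The other path, named substituted carbon at substituted nitrogen, is `Fc1ccc([N:5]=[N+:2]=[N-:4])cc1.CCO[C:9]#[CH:7]>>CCO[c:9]1[n:5](-c2ccc(F)cc2)[n:2][n:4][cH:7]1`. It forms N5-C9 and N4-C7, and in the product `CCO[c:9]1[cH:7][n:4][n:2][n:5]1-c1ccc(F)cc1` C9 and the aryl-bearing N5 are bonded to each other. Each product has a ring of five atoms.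

What can be expected from these structures alone? The forecaster reasoned that the alkyne would donate into the azide. It reasoned that the ethoxy oxygen would push electron density onto C7 and that C7 would be the nucleophilic end. The forecaster thought that C9 would be the electrophilic end and that the oxygen lone pair would help it carry positive charge. The forecaster judged that N4 would be the best electron acceptor of the azide. The forecaster argued that C7 should pair with N4 and that C9 should pair with N5. The forecaster expected that the substituted carbon at substituted nitrogen path would have the lower barrier. The rival pairing should force the positive charge onto the carbon that oxygen could not help. The forecaster judged that keeping the aryl and ethoxy groups apart would eat into this preference without overturning it. The forecaster guessed a figure for the gap between the two barriers.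

Energies are given in electronic energy at ωB97M-V/def2-TZVP//B3LYP-D3(BJ)/def2-SVP in the gas phase and a barrier is counted from the separated molecules, unless something else is named. The blind forecast that the substituted carbon at substituted nitrogen path would have the lower barrier holds: the barrier in electronic energy above the separated molecules at ωB97M-V/def2-TZVP//B3LYP-D3(BJ)/def2-SVP in the gas phase on the substituted carbon at substituted nitrogen path, 18.5 kcal/mol, is lower than that on the substituted carbon at terminal nitrogen path, 22.6 kcal/mol. As to the size of the gap, the blind forecast of 3.0 kcal/mol for the gap by which the substituted carbon at substituted nitrogen path would lie below the other, both barriers taken in electronic energy above the separated molecules at ωB97M-V/def2-TZVP//B3LYP-D3(BJ)/def2-SVP in the gas phase, came out 1.1 kcal/mol too small, which counts as a hit.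

Where does the calculation leave the two paths? Of the pair, the substituted carbon at substituted nitrogen path is favoured over the substituted carbon at terminal nitrogen path, of the paths computed. In plain figures, the barrier in electronic energy above the separated molecules at ωB97M-V/def2-TZVP//B3LYP-D3(BJ)/def2-SVP in the gas phase of the substituted carbon at terminal nitrogen path lies 4.1 kcal/mol above that of the substituted carbon at substituted nitrogen path. A second pair of barriers stands beside these: the barrier in electronic energy above the separated molecules at B3LYP-D3(BJ)/def2-SVP in the gas phase on the substituted carbon at terminal nitrogen path, 15.6 kcal/mol, is higher than that on the substituted carbon at substituted nitrogen path, 12.6 kcal/mol.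

What do the two transition states share? The charges are IAO charges and the bond orders are of Wiberg's kind, in the IAO basis, at B3LYP-D3(BJ)/def2-SVP. The transition state is early in both paths. At the transition state of the substituted carbon at terminal nitrogen path, N5-C7 and N4-C9 are about equally far along. At the transition state of the substituted carbon at substituted nitrogen path, N4-C7 and N5-C9 are about equally far along. The two paths are about the same in the mean share of their change in bond order that the two forming bonds have made, the charge on N5 and the synchronicity, all at the transition state.

What of the two products? The reaction energy in electronic energy between the separate, relaxed molecules of the two sides at ωB97M-V/def2-TZVP//B3LYP-D3(BJ)/def2-SVP in the gas phase on the substituted carbon at terminal nitrogen path, -79.4 kcal/mol, is lower than that on the substituted carbon at substituted nitrogen path, -78.1 kcal/mol.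

Where do the transition states part? The alkyne carbons carry a charge of 0.18 e on C9 at the transition state of the substituted carbon at substituted nitrogen path and a charge of -0.33 e on C7. Their counterparts carry a charge of -0.27 e on C7 at the transition state of the substituted carbon at terminal nitrogen path and a charge of 0.13 e on C9. At the terminal nitrogen, the charge on N4 at the transition state of the substituted carbon at substituted nitrogen path, -0.13 e, is more positive than that at the transition state of the substituted carbon at terminal nitrogen path, -0.18 e.

Does the charge on N4 at the transition state go along with the barrier here?

In this pair the lower barrier in electronic energy above the separated molecules at ωB97M-V/def2-TZVP//B3LYP-D3(BJ)/def2-SVP in the gas phase goes with the less negative charge on N4 at the transition state.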